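Start with what sits on the reacting atoms in `C[C:9](C)(/[CH:3]=[CH:4]/[N+](=O)[O-])[O:1][C:7](C(F)(F)F)=[NH:2]>>C[C:9](C)=[CH:3][C@H:4]([N+](=O)[O-])[NH:2][C:7](C(F)(F)F)=[O:1]`. C9 carries two methyl groups and is bonded to O1. C3 and C4 are joined by a double bond, and C4 bears the nitro group. C7 carries the trifluoromethyl group, with N2 double-bonded to it and O1 single-bonded. The step drawn here, read from left to right, is a [3,3]-sigmatropic rearrangement of an allylic imidate to an amide (the Overman type). Which bonds change? N2-C4 forms and O1-C9 breaks. C7-O1 rises to a double bond, and so does C9-C3. N2-C7 drops to a single bond, and so does C3-C4.

What would you expect from these structures alone? The forecaster reasoned that the two methyl groups would stabilise positive charge building at C9 as O1-C9 stretched. The forecaster argued that the nitro group would spread negative charge at C4 onto its oxygens. Both effects should bring the barrier below that of a plain imidate. And the end point? The forecaster judged that the new carbon-oxygen double bond of the amide would be the main driving force. The forecaster reasoned that the nitro group would lose its conjugation with the alkene once C4 turned tetrahedral. The trisubstituted new alkene should pay part of that back. The forecaster concluded that the step would run less downhill than for an unsubstituted imidate.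

Now to the calculation. At the saddle point the reacting atoms form a ring of six atoms, a chair. So how high is the climb? Unless something else is named, an energy here is an electronic energy at ωB97M-V/def2-TZVP on geometries from B3LYP-D3(BJ)/def2-SVP in the gas phase and a barrier is counted from the reactant at its lowest located minimum. For this step the calculation finds a barrier of 36.2 kcal/mol above the reactant at its lowest located minimum, in electronic energy at ωB97M-V/def2-TZVP//B3LYP-D3(BJ)/def2-SVP in the gas phase. The blind forecast of 24.0 kcal/mol for the barrier in electronic energy above the reactant at its lowest located minimum at ωB97M-V/def2-TZVP//B3LYP-D3(BJ)/def2-SVP in the gas phase turned out 12.2 kcal/mol too low.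

Is there a second starting point? Yes, the path itself offers one, with a barrier of 36.2 kcal/mol above the minimum at the reactant end of the path, in electronic energy at ωB97M-V/def2-TZVP//B3LYP-D3(BJ)/def2-SVP in the gas phase.

What do other levels give on the same geometries? With the saddle point and the minima on both sides kept as optimised at B3LYP-D3(BJ)/def2-SVP, the barrier in electronic energy above the reactant at its lowest located minimum in the gas phase comes to 29.2 kcal/mol at B3LYP-D3(BJ)/def2-SVP, 38.6 kcal/mol at M06-2X/6-31G(d), 36.3 kcal/mol at ωB97X-D/def2-TZVP and 36.2 kcal/mol at ωB97M-V/def2-TZVP. Now take the geometry's own level as your yardstick. With B3LYP-D3(BJ)/def2-SVP as the reference, M06-2X/6-31G(d)//B3LYP-D3(BJ)/def2-SVP gives a barrier, counted from the reactant at its lowest located minimum, that is 9.4 kcal/mol higher, in electronic energy in the gas phase. Next, with B3LYP-D3(BJ)/def2-SVP as the reference, ωB97X-D/def2-TZVP//B3LYP-D3(BJ)/def2-SVP gives a barrier, counted from the reactant at its lowest located minimum, that is 7.1 kcal/mol higher, in electronic energy in the gas phase.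

Where does the step lead? The step shows a -18.3 kcal/mol reaction energy between the reactant and the product, each at its lowest located minimum, in electronic energy at ωB97M-V/def2-TZVP//B3LYP-D3(BJ)/def2-SVP in the gas phase. The blind forecast of -14.0 kcal/mol for the reaction energy in electronic energy between the reactant and the product, each at its lowest located minimum at ωB97M-V/def2-TZVP//B3LYP-D3(BJ)/def2-SVP in the gas phase turned out 4.3 kcal/mol too high. The path has a -15.0 kcal/mol reaction energy between the minima at the two ends of the path, in electronic energy at ωB97M-V/def2-TZVP//B3LYP-D3(BJ)/def2-SVP in the gas phase. It also has a -19.0 kcal/mol reaction energy between the minima at the two ends of the path, in electronic energy at B3LYP-D3(BJ)/def2-SVP in the gas phase.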